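`CO[C:1]1=[N:6][C@H:7](c2cc(F)cc(F)c2)[CH2:4]1`

Both reactants are four-membered rings of C1, N6, C7 and C4, and they differ in one group only. C1 bears a methoxy group and is doubly bonded to N6, C4 is a methylene carbon joined to C1 and C7, and C7 carries one hydrogen and the group that varies. In `CO[C:1]1=[N:6][C@H:7](c2cc(F)cc(F)c2)[CH2:4]1` that group is 3,5-difluorophenyl, attached through a ring carbon whose two meta positions hold fluorine. In `CO[C:1]1=[N:6][C@H:7](C2OCCO2)[CH2:4]1` it is a dioxolanyl group, attached through a saturated carbon bonded to two oxygens. The change sits directly on a reacting atom, C7, which loses a bond in the reaction. The ring opens as C4-C7 breaks, C4-C1 rises to a double bond, N6-C7 rises to a double bond and C1-N6 drops to a single bond. The open chains that result are `[CH2:4]=[C:1](/[N:6]=[CH:7]/c1cc(F)cc(F)c1)OC` and `[CH2:4]=[C:1](/[N:6]=[CH:7]/C1OCCO1)OC`, each with the varied group still on C7.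

The forecaster reasoned that an aryl ring on C7 would stabilise the transition state of this ring opening, with the p orbital developing at C7 spreading into the ring's pi system. It expected the emerging N6-C7 double bond to be conjugated with the ring at the transition state as well as in the product. The two meta fluorines should temper this stabilisation only slightly, in the forecaster's view. The forecaster pictured the dioxolanyl group as a saturated acetal carbon that could not conjugate with C7 and would act like an alkyl group. The forecaster concluded that the 3,5-difluorophenyl member would have the lower barrier, by the margin expected of aryl against alkyl substitution at a breaking carbon.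

Barriers are counted from the reactant at its lowest located minimum; unless something else is named they are given in electronic energy, in the gas phase, at ωB97M-V/def2-TZVP//B3LYP-D3(BJ)/def2-SVP. The blind forecast that the 3,5-difluorophenyl member would have the lower barrier holds: the barrier in electronic energy above the reactant at its lowest located minimum at ωB97M-V/def2-TZVP//B3LYP-D3(BJ)/def2-SVP in the gas phase for the 1,3-dioxolan-2-yl member, 41.4 kcal/mol, is higher than that for the 3,5-difluorophenyl member, 34.9 kcal/mol. On the size of the gap, the blind forecast of 3.0 kcal/mol for the gap by which the 3,5-difluorophenyl member would lie below the other, both barriers taken in electronic energy above the reactant at its lowest located minimum at ωB97M-V/def2-TZVP//B3LYP-D3(BJ)/def2-SVP in the gas phase, came out 3.5 kcal/mol too small. Between the two members, the barrier in electronic energy above the reactant at its lowest located minimum at ωB97M-V/def2-TZVP//B3LYP-D3(BJ)/def2-SVP in the gas phase of the 3,5-difluorophenyl member lies 6.5 kcal/mol below that of the 1,3-dioxolan-2-yl member.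

Now the transition states. The varied group stands on C7, and C4 is the other end of the breaking bond. The charges on these two atoms are the place to look. The charges are IAO charges and the bond orders are of Wiberg's kind, in the IAO basis, at B3LYP-D3(BJ)/def2-SVP. The two members are about the same in the charge on C4 and the charge on C7, all at the transition state. The next question is where on the path each saddle point stands, and the transition state is central in both members. At the end of the step, the reaction energy in electronic energy between the separate, relaxed molecules of the two sides at ωB97M-V/def2-TZVP//B3LYP-D3(BJ)/def2-SVP in the gas phase for the 1,3-dioxolan-2-yl member, 9.1 kcal/mol, is higher than that for the 3,5-difluorophenyl member, 2.1 kcal/mol. For the method that supplied the geometries, the barrier in electronic energy above the reactant at its lowest located minimum at B3LYP-D3(BJ)/def2-SVP in the gas phase for the 1,3-dioxolan-2-yl member, 38.1 kcal/mol, is higher than that for the 3,5-difluorophenyl member, 29.5 kcal/mol.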